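I begin with what the forecaster had in hand. It could see the structures, the bonds that change, the level and the medium. It could see none of the calculated numbers. I look at the same drawing, and the step is `C/[N:3]=[N+:1](\C)[N-:2]C(=O)C(F)(F)F.[CH:5]#[CH:7]>>C[N:3]1[N:1](C)[N:2](C(=O)C(F)(F)F)[CH:7]=[CH:5]1`.

The step drawn here, read from left to right, is a 1,3-dipolar cycloaddition of an azimine to an alkyne.

Partner A is `C/[N:3]=[N+:1](\C)[N-:2]C(=O)C(F)(F)F`, which bears N1, N2 and N3, and partner B is `[CH:5]#[CH:7]`, which bears C5 and C7.

I read the drawing atom by atom. N1 is the middle nitrogen and carries the formal plus charge. N2 carries the formal minus charge and the trifluoroacetyl group. N3 carries a methyl group, and N1 carries one too. C5 and C7 are joined by a triple bond. Two bonds form: N3-C5 and N2-C7. N3-N1 drops to a single bond. In the product, C5 and C7 are joined by a double bond. The new ring has five atoms: N1, N2, C7, C5 and N3.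

Now I follow the forecaster, step by step. The forecaster reasoned that the two end nitrogens were unequal. It thought N3 should be the stronger nucleophile because only a methyl group sits on it. The forecaster expected the trifluoroacetyl group to pull electron density away from N2 and weaken that end. It inferred that N3-C5 should be noticeably shorter than N2-C7 at the transition state. The forecaster assumed that partner B would add no bias of its own because of its symmetry.

Next comes the height of the step. The forecaster judged partner B a poor dipolarophile, and that should keep the barrier from being very low. It judged partner A reactive, and that should keep the barrier from being high. The forecaster argued that the acyl group should damp partner A somewhat. A barrier between those limits was what it expected. The forecaster pictured two recognizable fragments at the saddle point. It concluded that the transition state should be central.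

Now I need an energy. Unless something else is named, an energy here is an electronic energy at ωB97M-V/def2-TZVP on geometries from B3LYP-D3(BJ)/def2-SVP in the gas phase, and a barrier is counted from the complex of the two partners.

In the calculation, with the saddle point and the minima on both sides kept as optimised at B3LYP-D3(BJ)/def2-SVP, the barrier in electronic energy above the complex of the two partners in the gas phase comes to 12.8 kcal/mol at B3LYP-D3(BJ)/def2-SVP, 15.0 kcal/mol at B3LYP-D3(BJ)/def2-TZVP, 15.4 kcal/mol at M06-2X/6-311+G(d,p), 15.5 kcal/mol at ωB97X-D/def2-SVP and 16.5 kcal/mol at ωB97M-V/def2-TZVP.

The blind forecast of 16.0 kcal/mol for the barrier in electronic energy above the complex of the two partners at ωB97M-V/def2-TZVP//B3LYP-D3(BJ)/def2-SVP in the gas phase lies 0.5 kcal/mol under the calculated value and counts as a hit.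

I note where the step ends up. The calculation puts the whole step at a -52.2 kcal/mol reaction energy in electronic energy between the minima at the two ends of the path at ωB97M-V/def2-TZVP//B3LYP-D3(BJ)/def2-SVP in the gas phase.

Then I ask what each partner pays at the saddle point. The electronic distortion energy of partner A at B3LYP-D3(BJ)/def2-SVP in the gas phase, 11.3 kcal/mol, is larger than that of partner B, 7.9 kcal/mol. Set against that stands an electronic interaction energy of -12.6 kcal/mol between the two distorted partners at the transition state at B3LYP-D3(BJ)/def2-SVP in the gas phase.

Now the saddle point itself. It has a single imaginary frequency of 399i cm-1. Of the stretching of the two forming bonds in the imaginary mode, N3-C5 makes up 52%.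

I take the bond at the methyl end. The optimised structure has N3-C5 at 2.09 Å at the transition state.

The forecast of 2.15 Å for N3-C5 is 0.06 Å longer than the calculated value and counts as a hit.

I turn to the bond at the acyl end, and the same structure has N2-C7 at 2.19 Å.

The forecast of 2.38 Å for N2-C7 is 0.19 Å longer than the calculated value.

For scale, the closed ring has N3-C5 at 1.40 Å at the product end of the path and N2-C7 at 1.43 Å.

How far have the bonds come? The charges are IAO charges and the bond orders are of Wiberg's kind, in the IAO basis, at B3LYP-D3(BJ)/def2-SVP.

For the new bonds I read N3-C5 with a bond order of 0.36 at the transition state and N2-C7 with a bond order of 0.29. The bonds inside the partners stand as N3-N1 with a bond order of 1.34, C5-C7 with a bond order of 2.55 and N1-N2 with a bond order of 1.23.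

Next I put those orders on a scale from start to finish. N3-C5 has covered 32% of the way to its product bond order, and N2-C7 has covered 29% of the way to its product bond order. N3-C5 and N2-C7 are about equally far along at the transition state. On average the two forming bonds stand at 30% of their change in bond order at the transition state. Along the path the bonds change in one stage.

Last comes the place of the saddle point on the path: the blind forecast that the transition state would be central does not hold: the transition state is early.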